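`C/[CH:9]=[C:1](/C)[NH2:2].C/[N:3]=[N:5]/N`

Six atoms make up the ring in which the bonds change at the saddle point: N2, H2, N5, N3, C9 and C1. The two molecules that bring them are `C/[CH:9]=[C:1](/C)[NH2:2]` and `C/[N:3]=[N:5]/N`, and what comes out is `[H]/[N:2]=[C:1](\C)[CH:9](C)[N:3](C)[NH:5]N`.

What has to happen can be read from the structures. H2 sits on N2 in the amine and on N5 in the product: N2-H2 breaks and N5-H2 forms. C9 is an alkene carbon at the start and bears N3 at the end: N3-C9 forms. Around the ring the drawn bonds change places. C1-C9 drops to a single bond, C1-N2 rises to a double bond, N5-N3 drops to a single bond.

A sceptic then asks what a barrier for this step means before any value is named. An energy of what kind, counted from where, in which medium, and on whose structures? The convention comes first: unless something else is named, an energy here is an electronic energy at B3LYP-D3(BJ)/def2-SVP in the gas phase, and a barrier is counted from the separated molecules.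

How high is the saddle point at the level that found the structures? The calculation gives a barrier in electronic energy above the separated molecules at B3LYP-D3(BJ)/def2-SVP in the gas phase that comes to 28.0 kcal/mol.

Does that value stay as it is when other levels are applied to the same structures? Single points answer this. Next in line stands a barrier in electronic energy above the separated molecules at B3LYP/def2-SVP//B3LYP-D3(BJ)/def2-SVP in the gas phase that comes to 36.6 kcal/mol. The remaining level yields a barrier in electronic energy above the separated molecules at ωB97M-V/def2-TZVP//B3LYP-D3(BJ)/def2-SVP in the gas phase that comes to 38.0 kcal/mol.

How wide are the differences against the geometry's own level, and in which direction? In the same order of levels, set against B3LYP-D3(BJ)/def2-SVP, B3LYP/def2-SVP//B3LYP-D3(BJ)/def2-SVP raises the barrier, counted from the separated molecules, by 8.6 kcal/mol, both in electronic energy in the gas phase. For the other level, set against B3LYP-D3(BJ)/def2-SVP, ωB97M-V/def2-TZVP//B3LYP-D3(BJ)/def2-SVP raises the barrier, counted from the separated molecules, by 10.0 kcal/mol, both in electronic energy in the gas phase.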